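The question: by which paths can `C=CC(=C)C1CC1` and `C=C(C)[N+](=O)[O-]` join into a six-membered ring, how high is the barrier on each, and what sets their transition states apart?

The answer starts from the drawn structures. In `C1CC1[C:4]([CH:9]=[CH2:8])=[CH2:6]` the cyclopropyl group stands on C4, an inner carbon of the diene, and C6, a methylene end, is bonded directly to C4. The other inner carbon, C9, bears a hydrogen, and beyond it lies the second methylene end, C8. In `C[C:5]([N+](=O)[O-])=[CH2:1]` C5 carries the nitro group and a methyl group, while C1 is a methylene end.

The ends of the diene are C6 and C8, the ends of the alkene are C5 and C1, and two pairings are open. The meta pairing is drawn as `C1CC1[C:4]([CH:9]=[CH2:8])=[CH2:6].C[C:5]([N+](=O)[O-])=[CH2:1]>>C[C@@:5]1([N+](=O)[O-])[CH2:6][C:4](C2CC2)=[CH:9][CH2:8][CH2:1]1`: C8-C1 forms and C6-C5 forms. The para pairing is drawn as `C1CC1[C:4]([CH:9]=[CH2:8])=[CH2:6].C[C:5]([N+](=O)[O-])=[CH2:1]>>C[C@:5]1([N+](=O)[O-])[CH2:8][CH:9]=[C:4](C2CC2)[CH2:6][CH2:1]1`: C8-C5 forms and C6-C1 forms. In either pairing C4-C6 drops to a single bond, C8-C9 drops to a single bond, C1-C5 drops to a single bond, and C9-C4 rises to a double bond. Each pairing goes by two names, endo and exo, with the nitro group as the reference group. Four paths stand open: endo meta, exo meta, exo para and endo para. At each transition state the reacting atoms form a ring of six atoms.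

Three things are open. How far have the new bonds come at each transition state? How high is each barrier? Does any one path stand clear of the others?

Bond orders are Wiberg bond orders in the IAO basis and charges are IAO charges, at B3LYP-D3(BJ)/def2-SVP. Take the meta pairing. On average the two forming bonds stand at 32% of their change in bond order at the transition state of the endo meta path, and at the transition state of the endo meta path, C8-C1 is further along than C6-C5. On the exo side of the same pairing, on average the two forming bonds stand at 33% of their change in bond order at the transition state of the exo meta path. Which new bond has come further in the para pairing? C6-C1 is further along than C8-C5 at the transition state of the exo para path, and on average the two forming bonds stand at 33% of their change in bond order at the transition state of the exo para path. At the transition state of the endo para path, C8-C5 is less advanced than C6-C1, and on average the two forming bonds stand at 32% of their change in bond order at the transition state of the endo para path.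

Now the heights. Here the level is ωB97M-V/def2-TZVP//B3LYP-D3(BJ)/def2-SVP in the gas phase, energies are told in electronic energy and a barrier is measured from the separated molecules, save where something else is named. For the meta pairing the calculation finds a barrier on the endo meta path of 15.9 kcal/mol in electronic energy above the separated molecules at ωB97M-V/def2-TZVP//B3LYP-D3(BJ)/def2-SVP in the gas phase. Beside it stands a barrier on the exo meta path of 17.0 kcal/mol in electronic energy above the separated molecules at ωB97M-V/def2-TZVP//B3LYP-D3(BJ)/def2-SVP in the gas phase. The para pairing shows a barrier on the exo para path of 16.3 kcal/mol in electronic energy above the separated molecules at ωB97M-V/def2-TZVP//B3LYP-D3(BJ)/def2-SVP in the gas phase. With it comes a barrier on the endo para path of 14.9 kcal/mol in electronic energy above the separated molecules at ωB97M-V/def2-TZVP//B3LYP-D3(BJ)/def2-SVP in the gas phase.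

Does one path stand clear? Set the two endo paths side by side. The barrier in electronic energy above the separated molecules at ωB97M-V/def2-TZVP//B3LYP-D3(BJ)/def2-SVP in the gas phase of the endo meta path and that of the endo para path lie 1.0 kcal/mol apart, which counts as about the same. The endo para path and the endo meta path lie too close to name a winner. The four paths span a range of 2.1 kcal/mol between the lowest and the highest value of the barrier in electronic energy above the separated molecules at ωB97M-V/def2-TZVP//B3LYP-D3(BJ)/def2-SVP in the gas phase in the series. Within the meta pairing, the barrier in electronic energy above the separated molecules at ωB97M-V/def2-TZVP//B3LYP-D3(BJ)/def2-SVP in the gas phase on the exo meta path, 17.0 kcal/mol, is higher than that on the endo meta path, 15.9 kcal/mol. Within the para pairing, the barrier in electronic energy above the separated molecules at ωB97M-V/def2-TZVP//B3LYP-D3(BJ)/def2-SVP in the gas phase on the endo para path, 14.9 kcal/mol, is lower than that on the exo para path, 16.3 kcal/mol.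

Then come the transition states themselves. Where do they stand along the path? The transition state is early in all four paths. How evenly do the two new bonds grow? In rising order of the synchronicity at the transition state: the endo para path, 0.59, and the exo para path, 0.62, about the same; the endo meta path, 0.68; the exo meta path, 0.74.

What charge do the two ends of the alkene carry at the endo transition states? The meta pairing shows 0.04 e on C5 at the transition state of the endo meta path and -0.26 e on C1. The para pairing shows 0.02 e on C5 at the transition state of the endo para path and -0.24 e on C1.

What lies at the product side? In rising order of the reaction energy in electronic energy between the separate, relaxed molecules of the two sides at ωB97M-V/def2-TZVP//B3LYP-D3(BJ)/def2-SVP in the gas phase: the exo meta path, -51.2 kcal/mol, and the endo meta path, -51.1 kcal/mol, and the endo para path, -50.9 kcal/mol, and the exo para path, -50.6 kcal/mol, about the same. Last, the two endo paths show a barrier on the endo para path of 6.5 kcal/mol in electronic energy above the separated molecules at B3LYP-D3(BJ)/def2-SVP in the gas phase and a barrier on the endo meta path of 7.4 kcal/mol in electronic energy above the separated molecules at B3LYP-D3(BJ)/def2-SVP in the gas phase.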